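The structures as drawn are `C1(=O)/C(c2c(ccc(c2)C(=O)c2ccco2)N1)=C\c1cc([c:4]([O-:2])c(Br)c1)Cl.C[CH2:7][Br:3]>>C(c1occc1)(=O)c1cc2/C(=C/c3cc(Cl)[c:4]([O:2][CH2:7]C)c(Br)c3)C(=O)Nc2cc1.[Br-:3]`. In the substrate, the negatively charged O2 sits on the ring carbon C4, and the two ring positions next to C4 carry a chlorine and a bromine. The position para to C4 carries a carbon-carbon double bond to a five-membered ring that holds an amide group, and a furyl ketone sits on the benzene ring fused to it. In the bromoethane, C7 is a methylene carbon that bears a methyl group and Br3.

Which bonds have to change? O2-C7 forms and C7-Br3 breaks. The chlorine and the ring bromine stay in place in the product, and Br3 leaves as bromide. The drawing shows a displacement of halide from an alkyl halide by an aryloxide.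

How far apart are O2, C7 and Br3 in the transition state, and do the three atoms lie on a line? The saddle point shows O2-C7 at 1.94 Å and C7-Br3 at 2.58 Å at the transition state, with an angle O2-C7-Br3 of 167° in the transition state. The same two bonds have these counterparts on either side of the step: C7-Br3 at 1.97 Å at the path's start and O2-C7 at 1.43 Å in the path's last minimum.

Lengths give distance alone. For the bonding itself, GFN2-xTB provided the Wiberg bond orders and the charges. What do the two reacting bonds have at the saddle point? The computation gives an O2-C7 bond order of 0.37 at the transition state and a C7-Br3 bond order of 0.43.

C4-O2 is drawn single on both sides, with the charge on O2 in the reactant and none there in the product. What is its bonding at the saddle point? The optimised structure shows a C4-O2 bond order of 1.36 in the transition state.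

Which partner gives electrons? In the calculation, the substrate has given up charge at the transition state, and the bromoethane has taken up charge at the transition state.

What is the barrier? OrbMol v2 (a neural network potential) supplied the energies and structures. For the energy, the scale is gas-phase electronic energy, from the partners' complex, unless said otherwise. The computed step has a barrier of 23.4 kcal/mol. The path was followed from a single initial conformer. The potential approximates ωB97M-V in def2-TZVPD.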